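Student: When a nitrone with a phenyl ring on nitrogen meets the simplest alkyne, what happens to its bonds, and how high is the climb?

Tutor: Let us take it patiently, and begin with the drawing: `c1ccc([N+:5](=[CH2:6])[O-:9])cc1.[CH:4]#[CH:2]>>c1ccc([N:5]2[CH2:6][CH:4]=[CH:2][O:9]2)cc1`. On the left, N5 carries the phenyl ring and a formal positive charge. It is joined by a double bond to the methylene end, C6, and by a single bond to O9, which carries a formal negative charge. The phenyl ring therefore sits on the atom between the two reacting ends, C6 and O9. The other partner is very plain: two carbons, C4 and C2, joined by a triple bond, each bearing one hydrogen.

The product on the right holds a five-membered ring. Going round it one meets N5, C6, C4, C2 and O9, and O9 is bonded to N5. The phenyl ring is still on N5, C6 keeps its two hydrogens, and C4 and C2 keep one each.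

As drawn, from left to right, this step is a 1,3-dipolar cycloaddition of a nitrone to an alkyne.

Comparing the two sides, two bonds form: C6-C4 and O9-C2. C6-N5 drops to a single bond, and C4-C2 goes from the triple bond on the left to the double bond on the right. The formal charges on N5 and O9 are gone on the right.

The drawing tells us what is joined to what. Heights and distances along the way have to come from a calculation, and two conventions go with them. Energies are given in electronic energy at B3LYP-D3(BJ)/def2-SVP in the gas phase and a barrier is counted from the complex of the two partners, unless something else is named. Also, by bond order is meant the Wiberg bond order in the IAO basis.

The atoms to watch are C6 and C4 on one side, O9 and C2 on the other. At 25% of the stretch of the path in which the bonds change, the electronic energy at B3LYP-D3(BJ)/def2-SVP in the gas phase is 11.1 kcal/mol above the complex of the two partners, with C6-C4 at 2.37 Å (bond order 0.19), O9-C2 at 2.29 Å (0.17).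

Where does the transition state lie? 36% of the stretch of the path in which the bonds change lies before the transition state.

How high does it stand? The calculation finds a 12.5 kcal/mol barrier in electronic energy above the complex of the two partners at B3LYP-D3(BJ)/def2-SVP in the gas phase, and beside it stands a 15.5 kcal/mol barrier in electronic energy above the complex of the two partners at ωB97M-V/def2-TZVP//B3LYP-D3(BJ)/def2-SVP in the gas phase.

How far has the change in the two forming bonds come at the transition state? The two forming bonds have made 28% of their change in bond order at the transition state, on average: by that measure (under 40% early, over 60% late) it is early; where it lies on the way, in per cent of the stretch, is another measure.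

The path has a single stage.

Now return to C6-C4 and O9-C2 and read their distances once again. At 73% of the stretch of the path in which the bonds change, the electronic energy at B3LYP-D3(BJ)/def2-SVP in the gas phase is 12.3 kcal/mol below the complex of the two partners, with C6-C4 at 1.74 Å (bond order 0.85), O9-C2 at 1.80 Å (0.74). From the point at 73% of that stretch the energy has 36.4 kcal/mol yet to fall to the minimum at the product end of the path. The whole step carries a reaction energy of -48.7 kcal/mol in electronic energy between the minima at the two ends of the path at B3LYP-D3(BJ)/def2-SVP in the gas phase.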